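The five-membered ring of `CS[c:7]1[cH:1][cH:8][cH:9]o1` carries a methylthio group on C7, next to the ring oxygen, while C9, the other carbon beside that oxygen, bears only hydrogen. In `N#C[C:4]#[C:5]C#N` each of the triply bonded carbons C4 and C5 carries a cyano group. Two bonds form in the step, C7-C4 and C9-C5, and the reacting atoms make up a ring of six atoms at the transition state. In the product `CS[C@:7]12[CH:1]=[CH:8][C@H:9](O1)[C:5](C#N)=[C:4]2C#N` the oxygen bridges C7 and C9. As drawn, C1-C8 rises to a double bond, and C7-C1 drops to a single bond, as does C8-C9.

From the structures alone, the forecaster reasoned that the sulfur lone pair would push up the highest occupied orbital of the ring. It reasoned that the two cyano groups would pull the lowest empty orbital of the alkyne down. The forecaster concluded that this orbital match should make the climb easier than in an unactivated cycloaddition. For the energy of the step, the forecaster expected a cost from giving up the cyclic conjugation of the ring and from the tension of the bicyclic product. It thought that turning a triple bond into a double bond would release enough energy for a clearly exothermic step.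

An energy needs its convention: barriers are counted from the separated molecules; unless something else is named they are given in electronic energy, in the gas phase, at ωB97M-V/def2-TZVP//B3LYP-D3(BJ)/def2-SVP. For this saddle point the calculation finds a barrier of 13.8 kcal/mol in electronic energy above the separated molecules at ωB97M-V/def2-TZVP//B3LYP-D3(BJ)/def2-SVP in the gas phase. The blind forecast of 14.0 kcal/mol for the barrier in electronic energy above the separated molecules at ωB97M-V/def2-TZVP//B3LYP-D3(BJ)/def2-SVP in the gas phase came out 0.2 kcal/mol too high, which counts as a hit. Across the step the products lie at a reaction energy of -22.4 kcal/mol in electronic energy between the separate, relaxed molecules of the two sides at ωB97M-V/def2-TZVP//B3LYP-D3(BJ)/def2-SVP in the gas phase. On that energy, the blind forecast of -25.0 kcal/mol for the reaction energy in electronic energy between the separate, relaxed molecules of the two sides at ωB97M-V/def2-TZVP//B3LYP-D3(BJ)/def2-SVP in the gas phase came out 2.6 kcal/mol too low.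

The same saddle point yields other numbers once the starting point of the count is moved. The two partners form a complex on their way to the saddle point, and from there the climb comes out as a barrier of 18.3 kcal/mol in electronic energy above the complex of the two partners at ωB97M-V/def2-TZVP//B3LYP-D3(BJ)/def2-SVP in the gas phase. At the level of the geometries, counted from the complex of the two partners the barrier in electronic energy at B3LYP-D3(BJ)/def2-SVP in the gas phase is 7.3 kcal/mol higher than counted from the separated molecules. Keep basis-set superposition in mind: with a double-zeta basis, partners that sit close use each other's basis functions, so the complex and the saddle point both come out a few kcal/mol too low relative to the separated molecules.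

The level of theory is the next thing to vary, and keeping the structures of the saddle point and of the minima on both sides as B3LYP-D3(BJ)/def2-SVP gave them, the barrier in electronic energy above the separated molecules in the gas phase is 9.8 kcal/mol at B3LYP-D3(BJ)/def2-SVP, 6.4 kcal/mol at PBE0-D3(BJ)/def2-SVP, 14.0 kcal/mol at ωB97X-D/6-311+G(d,p), 15.4 kcal/mol at ωB97X-D/def2-TZVP and 13.8 kcal/mol at ωB97M-V/def2-TZVP. Against the geometry's own level, in electronic energy in the gas phase, the change from B3LYP-D3(BJ)/def2-SVP to PBE0-D3(BJ)/def2-SVP//B3LYP-D3(BJ)/def2-SVP lowers the barrier, counted from the separated molecules, by 3.4 kcal/mol. With a range-separated functional, in electronic energy in the gas phase, the change from B3LYP-D3(BJ)/def2-SVP to ωB97X-D/6-311+G(d,p)//B3LYP-D3(BJ)/def2-SVP raises the barrier, counted from the separated molecules, by 4.2 kcal/mol. In the other basis, in electronic energy in the gas phase, the change from B3LYP-D3(BJ)/def2-SVP to ωB97X-D/def2-TZVP//B3LYP-D3(BJ)/def2-SVP raises the barrier, counted from the separated molecules, by 5.6 kcal/mol.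

The medium comes at the end, with two continuum models for each of two solvents. For toluene, going from the gas phase to a conductor-like polarizable continuum model of toluene at B3LYP-D3(BJ)/def2-SVP, in electronic energy, lowers the barrier, counted from the separated molecules, by 1.8 kcal/mol, and going from the gas phase to the SMD (solvation model based on density) continuum model of toluene at B3LYP-D3(BJ)/def2-SVP, in electronic energy, lowers the barrier, counted from the separated molecules, by 1.3 kcal/mol. For acetonitrile, going from the gas phase to a conductor-like polarizable continuum model of acetonitrile at B3LYP-D3(BJ)/def2-SVP, in electronic energy, lowers the barrier, counted from the separated molecules, by 3.5 kcal/mol, and going from the gas phase to the SMD (solvation model based on density) continuum model of acetonitrile at B3LYP-D3(BJ)/def2-SVP, in electronic energy, lowers the barrier, counted from the separated molecules, by 3.8 kcal/mol.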